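The forecaster saw the drawn structures and was told which bonds change. It saw no number of the calculation, neither a length nor an energy. The reaction as drawn is `CN(C)C(=O)[CH:8]=[N+:4]=[N-:6].C[C:9]#[CH:2]>>CN(C)C(=O)[C@H:8]1[N:4]=[N:6][C:9](C)=[CH:2]1`.

The step drawn here, read from left to right, is a 1,3-dipolar cycloaddition of a diazo compound to an alkyne.

Partner A is `CN(C)C(=O)[CH:8]=[N+:4]=[N-:6]`, which bears N4, N6 and C8, and partner B is `[CH:2]#[C:9]C`, which bears C2 and C9. C8 carries the dimethylamide group and one hydrogen, and it is joined to N4, which is joined to the end nitrogen N6. C2 is the end carbon of the alkyne and keeps its hydrogen, while C9 carries the methyl group. Two bonds form, C8-C2 and N6-C9, and they close a ring of five atoms: C8, N4, N6, C9 and C2. In the product C8-N4 drops to a single bond, and the drawing shows a double bond between N4 and N6 and another between C9 and C2.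

From these structures the forecaster reasoned that the amide group on C8 should pull electron density away and lower the orbitals of partner A. The methyl group on C9 was thought to raise the filled orbital of partner B slightly. The main contact should then run from that filled orbital into the empty orbital of partner A. The largest coefficients were expected on C8 and on C2. The forecaster concluded that C8-C2 should be clearly the shorter of the two new bonds at the transition state. N6-C9 was expected to stay longer, with N6 approaching the carbon that carries the methyl group. The forecaster argued that the amide group would take the barrier down somewhat and that the unactivated alkyne would push it back up. The forecaster judged both partners fairly reactive and the reaction strongly exothermic, and it concluded that the transition state should be early.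

Now the calculation. The path runs in one stage. Its transition state has a ring of five reacting atoms, with the amide carbonyl group s-trans to the reacting C8-N4 double bond. For the carbon-carbon link, the optimised structure has a C8-C2 distance of 2.20 Å at the transition state.

The forecast of 2.20 Å for C8-C2 turned out exactly right, which counts as a hit. The nitrogen-carbon link stands at an N6-C9 distance of 2.30 Å.

The forecast of 2.60 Å for N6-C9 turned out 0.30 Å too long. The finished ring has a C8-C2 distance of 1.49 Å at the product end of the path and an N6-C9 distance of 1.44 Å.

Now to the bonds themselves: charges are IAO charges and bond orders are Wiberg bond orders in the IAO basis, at B3LYP-D3(BJ)/def2-SVP. The bond order of C8-C2 at the transition state, 0.32, is larger than that of N6-C9, 0.26. Among the bonds already present in the drawing, the saddle point has a C8-N4 bond order of 1.26 at the transition state, a C2-C9 bond order of 2.54 and an N4-N6 bond order of 2.27. C8-C2 has made 31% of its change in bond order, and N6-C9 has made 24% of its change in bond order. The two forming bonds have made 28% of their change in bond order on average.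

The blind forecast that the transition state would be early holds: this is an early transition state.

What remains is the price of reaching that point. For everything that follows, energies are given in electronic energy at ωB97M-V/def2-TZVP//B3LYP-D3(BJ)/def2-SVP in the gas phase and a barrier is counted from the complex of the two partners, unless something else is named. Both partners have to be distorted on the way to the saddle point, and the electronic distortion energy of partner A at B3LYP-D3(BJ)/def2-SVP in the gas phase, 23.9 kcal/mol, is larger than that of partner B, 8.3 kcal/mol. Against that stands an electronic interaction energy of -15.5 kcal/mol between the two distorted partners at the transition state at B3LYP-D3(BJ)/def2-SVP in the gas phase. The 23.9 kcal/mol of electronic energy to distort partner A, the 8.3 kcal/mol of electronic energy to distort partner B and the electronic interaction energy of -15.5 kcal/mol between them add up to the barrier of 16.7 kcal/mol in electronic energy above the separated molecules at B3LYP-D3(BJ)/def2-SVP in the gas phase. Beside that figure stands a barrier that comes to 21.0 kcal/mol in electronic energy above the complex of the two partners at B3LYP-D3(BJ)/def2-SVP in the gas phase. One caution: in a basis of this size each partner borrows the other's basis functions once the two are close, which lowers the complex and the transition state by a few kcal/mol against the separated molecules (basis-set superposition).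

The two continuum media come next.

The barrier, counted from the separated molecules, rises by 3.0 kcal/mol on the way from the gas phase into a conductor-like polarizable continuum model of acetonitrile, at B3LYP-D3(BJ)/def2-SVP, in electronic energy. The barrier, counted from the separated molecules, rises by 1.6 kcal/mol on the way from the gas phase into a conductor-like polarizable continuum model of toluene, at B3LYP-D3(BJ)/def2-SVP, in electronic energy.

The final figure for the climb is a barrier that comes to 23.6 kcal/mol in electronic energy above the complex of the two partners at ωB97M-V/def2-TZVP//B3LYP-D3(BJ)/def2-SVP in the gas phase.

The blind forecast of 18.0 kcal/mol for the barrier in electronic energy above the complex of the two partners at ωB97M-V/def2-TZVP//B3LYP-D3(BJ)/def2-SVP in the gas phase turned out 5.6 kcal/mol too low.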